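What can be read off the drawings before any number is asked for? The first reactant, `C[CH:7]=[C:9](O)O`, has a double bond between C7 and C9. C7 carries a methyl group and a hydrogen, and C9 carries two hydroxyl groups. The second reactant, `[H]/N=[C:2](/C)[NH2:4]`, has C2 at its centre, bonded to a methyl group, to an imine nitrogen and to the amino nitrogen N4.

Which bonds must change? In both channels C2-N4 breaks, and the two alkene carbons take up the two fragments. Channel 2 gives `[H]/N=[C:2](\C)[C:9](O)(O)[C@@H:7](C)[NH2:4]`: C2-C9 forms, N4-C7 forms, and C9-C7 drops to a single bond. Channel 1 gives `[H]/N=[C:2](/C)[CH:7](C)[C:9](O)(O)[NH2:4]`: C2-C7 forms, N4-C9 forms, and again C9-C7 drops to a single bond. In each channel the reacting atoms form a ring of four atoms at the transition state. The fork is a matter of which alkene carbon receives carbon and which receives nitrogen.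

What would one say from the structures alone? The forecaster reasoned that the two hydroxyl groups push electron density onto C7 and leave C9 as the carbon able to bear positive charge. It thought that C2 is the electrophilic site of the other reactant and N4 the nucleophilic one. Channel 1 should then pair each atom with a partner of opposite polarity. The forecaster argued that channel 2 runs against these polarities, and it expected a raised barrier there. The forecaster expected that channel 1 would have the lower barrier by a clear gap.

Before any energy is named its convention has to be known: barriers are counted from the separate reactants, each as the data set optimised it on its own; unless something else is named they are given in electronic energy, in the gas phase, at B3LYP-D3/TZVP. The energies are the RGD1 data set's own, at B3LYP-D3/TZVP; the set assigned each saddle point to its reaction with a trained classifier and reports no path followed from any of them at a DFT level; bond orders and charges are ours, at B3LYP-D3(BJ)/def2-SVP on the data set's geometries. On which barrier is which: the blind forecast that channel 1 would have the lower barrier holds: the barrier in electronic energy at B3LYP-D3/TZVP in the gas phase (above the separate reactants, each as the data set optimised it on its own) on channel 1, 53.5 kcal/mol, is lower than that on channel 2, 59.3 kcal/mol. Channel 1 has the lower barrier of the two channels told here. How wide is the separation? In the calculation, the barrier in electronic energy at B3LYP-D3/TZVP in the gas phase (above the separate reactants, each as the data set optimised it on its own) of channel 2 lies 5.8 kcal/mol above that of channel 1. As to its size, the blind forecast of 8.0 kcal/mol for the gap by which channel 1 would lie below the other, both barriers taken in electronic energy at B3LYP-D3/TZVP in the gas phase (above the separate reactants, each as the data set optimised it on its own), came out 2.2 kcal/mol too large.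

What does each product side give back? Here the reaction energy in electronic energy at B3LYP-D3/TZVP in the gas phase (between the molecules of the two sides, each as the data set optimised it on its own) on channel 2, -14.7 kcal/mol, is higher than that on channel 1, -19.3 kcal/mol.

How far has each bond come at the two saddle points? That needs a measure: bond orders are Wiberg bond orders in the IAO basis, at B3LYP-D3(BJ)/def2-SVP on the data set's geometries. For channel 2, C2-C9 has made 64% of its change in bond order at the transition state of channel 2, N4-C7 has made 38% of its change in bond order, and C2-N4 has made 26% of its change in bond order. Setting the carbon-carbon bond against the other two: at the transition state of channel 2, N4-C7 is less advanced than C2-C9, and at the transition state of channel 2, C2-N4 is less advanced than C2-C9. For channel 1, C2-C7 has made 73% of its change in bond order at the transition state of channel 1, N4-C9 has made 39% of its change in bond order, and C2-N4 has made 33% of its change in bond order. There too the carbon-carbon bond can be set against its neighbours: at the transition state of channel 1, N4-C9 is less advanced than C2-C7, and C2-C7 is further along than C2-N4 at the transition state of channel 1.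

Where do the two saddle points differ when laid side by side? For the bond that both channels break, the share of its change in bond order that C2-N4 has made at the transition state of channel 2, 26%, is smaller than that at the transition state of channel 1, 33%. Averaged over the bonds, the mean share of their change in bond order that the three forming and breaking bonds have made at the transition state of channel 1, 49%, is larger than that at the transition state of channel 2, 43%. On the position, the transition state is central in both channels. And on how evenly the changes are spread, the synchronicity at the transition state of channel 1, 0.74, and that at the transition state of channel 2, 0.75, are about the same.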